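`C[C:6](c1c(F)c(F)c(F)c(F)c1F)=[CH2:10].C[C:7](=[O:8])[O:4][OH:9]`

The one change sits on C6. One reaction has a pentafluorophenyl group there: `C[C:6](c1c(F)c(F)c(F)c(F)c1F)=[CH2:10].C[C:7](=[O:8])[O:4][OH:9]>>C[C@:6]1(c2c(F)c(F)c(F)c(F)c2F)[CH2:10][O:9]1.C[C:7]([OH:8])=[O:4]`. The other has a (methoxycarbonyl)methyl group in that place: `COC(=O)C[C:6](C)=[CH2:10].C[C:7](=[O:8])[O:4][OH:9]>>COC(=O)C[C@@:6]1(C)[CH2:10][O:9]1.C[C:7]([OH:8])=[O:4]`. Everything else is shared: the methyl group on C6, the methylene end C10, and the other reactant `CC(=O)OO`.

I read the bonds off the drawing. C10-O9 forms. C6-O9 forms. O9-O4 breaks. O9-H9 breaks. H9-O8 forms. C10-C6 drops to a single bond. C7-O8 drops to a single bond. C7-O4 rises to a double bond. The product `C[C@]1(c2c(F)c(F)c(F)c(F)c2F)CO1` holds a three-membered ring. The group under study stands on an atom that gains a bond.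

What does the change do to the barrier? Which bond at O9 differs between the two transition states? Does the hydrogen transfer differ?

Barriers now. The setting, unless another is named: electronic energy, ωB97M-V/def2-TZVP//B3LYP-D3(BJ)/def2-SVP, the gas phase, with a barrier measured from the separated molecules. In the calculation, going from the pentafluorophenyl member to the (methoxycarbonyl)methyl member lowers the barrier in electronic energy above the separated molecules at ωB97M-V/def2-TZVP//B3LYP-D3(BJ)/def2-SVP in the gas phase by 3.5 kcal/mol, from 24.5 kcal/mol to 21.0 kcal/mol.

I turn to each transition state, one bond at a time. Bond orders are Wiberg bond orders in the IAO basis, at B3LYP-D3(BJ)/def2-SVP. The change stands on C6. I take C6-O9 and its neighbour C10-O9 in each member. C10-O9 at the transition state of the pentafluorophenyl member, 1.95 Å, is shorter than C6-O9, 2.17 Å. C6-O9 at the transition state of the (methoxycarbonyl)methyl member, 2.18 Å, is longer than C10-O9, 2.02 Å.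

I set the pair side by side. The two members are about the same in the C6-O9 distance, the H9-O8 distance, the O9-H9 distance, the O9-O4 distance, the share of its change in bond order that C10-O9 has made, the share of its change in bond order that C6-O9 has made, the share of its change in bond order that H9-O8 has made, the share of its change in bond order that O9-H9 has made and the share of its change in bond order that O9-O4 has made, all at the transition state. What of C10-O9 across the pair? C10-O9 at the transition state of the pentafluorophenyl member, 1.95 Å, is shorter than that bond at the transition state of the (methoxycarbonyl)methyl member, 2.02 Å.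

How does C10-O9 stand against the new bond to hydrogen? At the transition state of the pentafluorophenyl member, C10-O9 is further along than H9-O8. At the transition state of the (methoxycarbonyl)methyl member, H9-O8 is less advanced than C10-O9.

H9 moves from O9 to O8. I check both of its bonds. At the transition state of the pentafluorophenyl member, H9-O8 and O9-H9 are about equally far along. At the transition state of the (methoxycarbonyl)methyl member, H9-O8 and O9-H9 are about equally far along.

Then O9-O4. At the transition state of the pentafluorophenyl member, H9-O8 is less advanced than O9-O4. At the transition state of the (methoxycarbonyl)methyl member, O9-O4 is further along than H9-O8.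

Where do the saddle points sit on the path? The transition state is early in both members.

Where does the step end? In the calculation, the reaction energy in electronic energy between the separate, relaxed molecules of the two sides at ωB97M-V/def2-TZVP//B3LYP-D3(BJ)/def2-SVP in the gas phase for the (methoxycarbonyl)methyl member, -51.9 kcal/mol, is lower than that for the pentafluorophenyl member, -49.9 kcal/mol.

And the C10-O9 distance at the transition state, set beside the barrier?

In this pair the lower barrier in electronic energy above the separated molecules at ωB97M-V/def2-TZVP//B3LYP-D3(BJ)/def2-SVP in the gas phase goes with the longer C10-O9 distance at the transition state.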